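Trust nothing yet, and read the drawing first. The reaction as drawn is `C[N:4]=[N+:9]=[N-:3].C[C:2](C1CC1)=[CH2:8]>>C[N:4]1[N:9]=[N:3][CH2:8][C@@:2]1(C)C1CC1`. On the azide side, N4 carries a methyl group and is joined to N9, which stands in the middle of the chain with a formal positive charge; N3 closes the chain, bears nothing further and has a formal negative charge. On the alkene side, C2 carries a methyl group and a cyclopropyl ring beside its double bond to C8, and C8 is a bare methylene end. So the nitrogen with the methyl group goes to the carbon with both substituents, and the unsubstituted nitrogen goes to the methylene end.

Two bonds form, N4-C2 and N3-C8. N4-N9 drops to a single bond, and C2-C8 drops to a single bond. The drawn product holds a five-membered ring and has lost both formal charges. In that product C2 has four neighbours: N4, C8, the methyl group and the cyclopropyl ring.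

As drawn, from left to right, this step is a 1,3-dipolar cycloaddition of an azide to an alkene.

Terms come before any value is let in: unless something else is named, an energy here is an electronic energy at B3LYP-D3(BJ)/def2-SVP in the gas phase and a barrier is counted from the complex of the two partners. The bond orders are of Wiberg's kind, in the IAO basis and the charges are IAO charges.

The drawing alone leaves open the place of the transition state, the height of its barrier, and the distances between the atoms that must meet. Where does the transition state lie? The transition state is reached at 41% of the stretch of the path in which the bonds change. At that place, what separates N4 from C2, and N3 from C8? 41% of the way along the stretch of the path in which the bonds change, the electronic energy at B3LYP-D3(BJ)/def2-SVP in the gas phase lies 18.3 kcal/mol above the complex of the two partners; N4-C2 measures 2.21 Å (bond order 0.28), N3-C8 measures 2.12 Å (0.38).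

And how high is that barrier, asked of two levels of theory? The calculation gives an 18.3 kcal/mol barrier above the complex of the two partners, in electronic energy at B3LYP-D3(BJ)/def2-SVP in the gas phase. Beside it stands a 23.3 kcal/mol barrier above the complex of the two partners, in electronic energy at ωB97M-V/def2-TZVP//B3LYP-D3(BJ)/def2-SVP in the gas phase.

Is a transition state at that place early or late when the test is the bond orders? Early or late is judged here by the bond orders: on average the two forming bonds have come 34% of their way at the transition state (early under 40%, late over 60%), which makes it early; the place on the way, in per cent of the stretch, is a second measure. Along the path the bonds change in one stage.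

Now look again at N4 and C2, and at N3 and C8. How far apart do they stand near the close of the stretch? 97% of the way along the stretch of the path in which the bonds change, the electronic energy at B3LYP-D3(BJ)/def2-SVP in the gas phase lies 13.7 kcal/mol below the complex of the two partners; N4-C2 measures 1.66 Å (bond order 0.84), N3-C8 measures 1.53 Å (0.97). The point at 97% of that stretch is not the path's end: its energy stands 9.5 kcal/mol above the minimum at the product end of the path. The step as a whole comes with a reaction energy that comes to -23.2 kcal/mol between the minima at the two ends of the path, in electronic energy at B3LYP-D3(BJ)/def2-SVP in the gas phase.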